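`C=[C:9](/[N:6]=[CH:2]\O)[CH2:8][CH3:1]`

Look at the ring of atoms in which the bonds change: C2, H1, C1, C8, C9 and N6. At the saddle point these six reacting atoms close into a ring, and you can trace it in the labelled reactant `C=[C:9](/[N:6]=[CH:2]\O)[CH2:8][CH3:1]`. What sits where? C9 carries the ethyl chain, made of C8 and C1, and it also carries N6. N6 is drawn with a double bond to C2, the carbon that bears the hydroxyl group. H1 starts on C1, the end of the chain.

Now read the change off the two sides of `C=[C:9](/[N:6]=[CH:2]\O)[CH2:8][CH3:1]>>[CH2:1]=[CH2:8].C=[C:9]=[N:6][CH2:2]O`. C2-H1 forms. C1-H1 breaks, and C8-C9 breaks as well. C8-C1 rises to a double bond, and this pair of carbons leaves as `C=C`. C9-N6 rises to a double bond, while C2-N6 drops to a single bond. What remains is `C=C=NCO`.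

Where do the geometries come from? The saddle point and the minima on both sides were optimised at B3LYP-D3(BJ)/def2-SVP; every other level is a single point on those geometries. You need the convention for the energies here: barriers are counted from the minimum at the reactant end of the path; unless something else is named they are given in electronic energy, in the gas phase, at B3LYP-D3(BJ)/def2-SVP.

Two questions are open. What does a change of level do to the barrier of this step? And how high does the barrier stand at each level?

Take the shifts in turn, beginning with the level that keeps the basis set. The calculation finds that, in electronic energy in the gas phase, the change from B3LYP-D3(BJ)/def2-SVP to B3LYP/def2-SVP//B3LYP-D3(BJ)/def2-SVP moves the barrier, counted from the minimum at the reactant end of the path, by 0.9 kcal/mol, which counts as about the same. Then comes the level with the other basis set: in electronic energy in the gas phase, the change from B3LYP-D3(BJ)/def2-SVP to M06-2X/def2-TZVP//B3LYP-D3(BJ)/def2-SVP raises the barrier, counted from the minimum at the reactant end of the path, by 2.8 kcal/mol.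

Now for the barriers themselves, in the same order of levels: with the saddle point and the minima on both sides kept as optimised at B3LYP-D3(BJ)/def2-SVP, the barrier in electronic energy above the minimum at the reactant end of the path in the gas phase comes to 67.5 kcal/mol at B3LYP-D3(BJ)/def2-SVP, 68.4 kcal/mol at B3LYP/def2-SVP and 70.3 kcal/mol at M06-2X/def2-TZVP.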